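I start with what is drawn. The dipole is `CC(=O)C=[N+]=[N-]`, with labels `CC(=O)[CH:7]=[N+:4]=[N-:6]`. An acetyl group sits on C7, and C7 carries one hydrogen. N4 is the middle atom and N6 the terminal one. The alkene is `C=C(C)C=O`, with labels `C[C:1](C=O)=[CH2:3]`. C1 carries a methyl group and a formyl group. C3 is a plain methylene end. C7-C3 forms and N6-C1 forms. The product `CC(=O)[C@@H]1C[C@](C)(C=O)N=N1` is a five-membered ring.

Now the expectation, before any number. The forecaster reasoned that C7 was the nucleophilic end of the dipole and that C3 was the electron-poor end of the enal. It reasoned that the formyl group on C1 pulled density through the conjugated system. The forecaster thought that closing N6 onto the carbon with two substituents would cost something at the saddle point. It thought that the methyl group would make the alkene a weaker acceptor. The forecaster argued that the acetyl group would stabilise the diazo unit, so the barrier should lie above that of a bare diazoalkane. For the reaction energy, the forecaster expected a clear release from trading two pi bonds for two sigma bonds. It expected that release to be tempered by the loss of the acetyl group's stabilisation of the dipole.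

I need a convention: unless something else is named, an energy here is an electronic energy at ωB97M-V/def2-TZVP on geometries from B3LYP-D3(BJ)/def2-SVP in the gas phase, and a barrier is counted from the separated molecules. For this saddle point the calculation finds a barrier of 14.8 kcal/mol in electronic energy above the separated molecules at ωB97M-V/def2-TZVP//B3LYP-D3(BJ)/def2-SVP in the gas phase. On the height of the climb, the blind forecast of 16.0 kcal/mol for the barrier in electronic energy above the separated molecules at ωB97M-V/def2-TZVP//B3LYP-D3(BJ)/def2-SVP in the gas phase lies 1.2 kcal/mol over the calculated value and counts as a hit. The product side comes out as a reaction energy of -28.2 kcal/mol in electronic energy between the separate, relaxed molecules of the two sides at ωB97M-V/def2-TZVP//B3LYP-D3(BJ)/def2-SVP in the gas phase. The blind forecast of -24.0 kcal/mol for the reaction energy in electronic energy between the separate, relaxed molecules of the two sides at ωB97M-V/def2-TZVP//B3LYP-D3(BJ)/def2-SVP in the gas phase lies 4.2 kcal/mol over the calculated value.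

That was one kind of energy. I step on. With vibrations at rest included, going from electronic energy to electronic energy with zero-point energy at B3LYP-D3(BJ)/def2-SVP in the gas phase raises the barrier, counted from the separated molecules, by 1.4 kcal/mol. One step further, going from electronic energy to enthalpy at B3LYP-D3(BJ)/def2-SVP in the gas phase moves the barrier, counted from the separated molecules, by 0.8 kcal/mol, which counts as about the same. The free energy of activation is the free energy of the saddle point minus that of the chosen starting point, thermal and entropic terms included. I take the low modes after Grimme and the molar standard state, and I get a barrier of 27.9 kcal/mol in free energy (low modes after Grimme, 1 M) above the separated molecules at ωB97M-V/def2-TZVP//B3LYP-D3(BJ)/def2-SVP in the gas phase.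

Now the starting point of the count. I change it and go back to the first kind of energy. The same saddle point then shows a barrier of 16.9 kcal/mol in electronic energy above the complex of the two partners at ωB97M-V/def2-TZVP//B3LYP-D3(BJ)/def2-SVP in the gas phase.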